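Which bonds have to be made and broken in `[CH:3]#[N+:4][CH2-:7].CC(C)C(=O)[CH:9]=[CH2:1]>>CC(C)C(=O)[C@H:9]1[CH:3]=[N:4][CH2:7][CH2:1]1`? C3-C9 forms, and C7-C1 forms in the same step. C9-C1 drops to a single bond. No atom is lost: every atom of the two reactants stands in the one product.

What are the two reactants as drawn? `[CH:3]#[N+:4][CH2-:7]` is a chain of three heavy atoms: C3, N4 and C7. C3 carries one hydrogen and is triply bonded to N4. N4 bears a formal positive charge, and C7 is a methylene end with a formal negative charge. Its partner `[CH2:1]=[CH:9]C(=O)C(C)C` is a ketone with an isopropyl group on one side of the carbonyl and a vinyl group on the other. C9 is the alkene carbon attached to the carbonyl carbon, and C1 is the terminal methylene end.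

Which end meets which? C3, the end that bears one hydrogen, joins C9, the alkene carbon next to the carbonyl. C7, the methylene end of the chain, joins C1, the methylene end of the alkene.

What does the product look like? The product `CC(C)C(=O)[C@H:9]1[CH:3]=[N:4][CH2:7][CH2:1]1` has a five-membered ring with one nitrogen in it. Going round from C9, the ring runs through C3, N4, C7 and C1, and back to C9. C3 keeps its hydrogen and is drawn doubly bonded to N4, and the formal charges on N4 and C7 are gone. C9 keeps the ketone side chain and is a stereocentre with four different neighbours. C7 and C1 are neighbouring methylene groups in the ring.

What shape does the saddle point take? In the transition state of this step, the ketone's carbonyl group lies s-cis to the reacting C9-C1 double bond.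

How high is the barrier of this step?

Each number in a solvent rests on single points at the gas-phase geometries, in electronic energy at B3LYP-D3(BJ)/def2-SVP, and is set against the gas phase; the barrier is counted from the complex of the two partners; up to 0.5 kcal/mol counts as about the same. The step has a barrier of 4.8 kcal/mol in the gas phase. The conductor-like model lowers the barrier by 1.3 kcal/mol in acetonitrile and lowers it by 0.6 kcal/mol in toluene. SMD lowers the barrier by 1.0 kcal/mol in acetonitrile and lowers it by 0.7 kcal/mol in toluene. For each solvent the two continuum models, the conductor-like one and SMD, give barriers within 0.5 kcal/mol of each other.

The charges are IAO charges. The labelled atoms are C1 and C9 of the alkene and C3, N4 and C7 of the chain, and at them C3-C9 forms, C7-C1 forms and C9-C1 drops to a single bond. At the transition state the labelled atoms bear about as much charge, signs aside, as at the reactant end of the path: within 0.10 e. In every 100 of the 8,461 steps computed alike whose labelled atoms bear about as much charge, signs aside, at the transition state, within 0.10 e, acetonitrile in the conductor-like model lowers the barrier in 54, raises it in 13 and leaves it about the same in 33: this step belongs to the 54 with the lower barrier; in SMD acetonitrile lowers this step's barrier.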